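`CO[CH2:3][C@:5](OC)([O-:8])[C:6](C)=[O:7]`

One bond has to be made and one has to be broken: C3-C6 forms and C5-C3 breaks in `CO[CH2:3][C@:5](OC)([O-:8])[C:6](C)=[O:7]>>CO[CH2:3][C@@:6](C)([C:5](OC)=[O:8])[O-:7]`.

As drawn, from left to right, this step is a 1,2-shift of a carbon group in the alkoxide adduct of an aliphatic 1,2-diketone, the migration step of the benzilic ester rearrangement.

Let us read the left side of the board atom by atom. C5 carries four neighbours: the oxygen O8 with the negative charge, a methoxy group, the methylene carbon C3 and the ketone carbon C6. C3 in turn bears a methoxy group of its own. C6 has three neighbours: a methyl group, O7 and C5, and C6-O7 is drawn double. On the right side C3 stands on C6, which now has four neighbours: C3, the methyl group, O7 and C5. C5 keeps O8 and its methoxy group and is an ester carbon with three neighbours. The negative charge sits on O7 there. Both sides hold the same atoms and carry one negative charge. So the methylene group with its methoxy group is what moves, from C5 to C6, while C5 and C6 stay joined. In the drawing O8-C5 rises to a double bond and C6-O7 drops to a single bond.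

We need our conventions on the board now. Unless something else is named, an energy here is an electronic energy at B3LYP-D3(BJ)/ma-def2-SVP (with p functions on hydrogen) in a conductor-like polarizable continuum model of water, and a barrier is counted from the minimum at the reactant end of the path; the geometries were optimised in that medium too. Bond orders are Wiberg bond orders in the IAO basis. The path runs in one stage.

C3 is the atom to watch, with C5 on one side and C6 on the other. What are its two distances on the climb? At 26% of the stretch of the path in which the bonds change the electronic energy at B3LYP-D3(BJ)/ma-def2-SVP (with p functions on hydrogen) in a conductor-like polarizable continuum model of water is 12.3 kcal/mol above the minimum at the reactant end of the path, with C3-C6 at 2.31 Å (bond order 0.10), C5-C3 at 1.86 Å (0.64).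

Where does the transition state lie? The transition state comes at 41% of the stretch of the path in which the bonds change. Judged by how far the bond changes have come at the transition state, 42% on average (under 40% early, over 60% late), the transition state is central; the per cent of the stretch says where it lies on the way, which is another measure.

How high does that saddle point stand? The calculation has a barrier of 15.6 kcal/mol in electronic energy above the minimum at the reactant end of the path at B3LYP-D3(BJ)/ma-def2-SVP (with p functions on hydrogen) in a conductor-like polarizable continuum model of water. Beside it we write a barrier of 19.4 kcal/mol in electronic energy above the minimum at the reactant end of the path at ωB97M-V/def2-TZVP//B3LYP-D3(BJ)/ma-def2-SVP (with p functions on hydrogen) in a conductor-like polarizable continuum model of water.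

Again we look at C3, with its distances to C6 and C5: at 97% of the stretch of the path in which the bonds change the electronic energy at B3LYP-D3(BJ)/ma-def2-SVP (with p functions on hydrogen) in a conductor-like polarizable continuum model of water is 4.1 kcal/mol below the minimum at the reactant end of the path, with C3-C6 at 1.62 Å (bond order 0.86), C5-C3 at 2.37 Å (0.03).

The point at 97% of that stretch is not the path's end: its energy stands 6.9 kcal/mol above the minimum at the product end of the path. The step has a reaction energy of -11.0 kcal/mol in electronic energy between the minima at the two ends of the path at B3LYP-D3(BJ)/ma-def2-SVP (with p functions on hydrogen) in a conductor-like polarizable continuum model of water.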